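Look at the chain as it is drawn, `C/[CH:5]=[CH:7]/[C:8]#[C:4][NH2:2]`, and see what sits where. C5 carries a methyl group and is doubly bonded to C7. C7 is attached to C8, one end of a triple bond, and the other end, C4, carries the amino nitrogen N2. Now look at the product, `C[CH:5]1[C:8]([C-:4]=[NH2+:2])=[CH:7]1`. What is new? The bond C5-C8 forms, and it closes a ring of three atoms: C5, C7 and C8. The ring holds one double bond, now drawn at C7-C8. Outside the ring, C4-C8 drops from a triple to a single bond, C4-N2 rises to a double bond, and C4 is drawn with a negative formal charge and N2 with a positive one.

What would you say about such a step from the drawings alone? A forecaster who saw only the structures tried this. The forecaster reasoned that making so small an unsaturated ring while giving up the triple bond should cost a great deal of energy. It thought that the nitrogen lone pair would be the one thing making the divalent C4 tolerable. The methyl group on C5 was expected to help only slightly. The forecaster argued that the product should lie much above the reactant, so that the transition state should look like the product. It pictured the motion as a single continuous event and expected no plateau on the way.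

Now walk along the path yourself. Two conventions come with you. For every energy you meet, barriers are counted from the minimum at the reactant end of the path; unless something else is named they are given in electronic energy, in the gas phase, at B3LYP-D3(BJ)/def2-SVP. For the bonds, bond orders are Wiberg bond orders in the IAO basis and charges are IAO charges.

The contact to keep your eye on is the one that closes the ring. In the middle of the journey the calculation gives a clear reading: at 50% of the stretch of the path in which the bonds change the electronic energy at B3LYP-D3(BJ)/def2-SVP in the gas phase is 45.8 kcal/mol above the minimum at the reactant end of the path, with C5-C8 at 2.02 Å (bond order 0.25). Where do you look next? Stay with the same two carbon atoms and go to the end of the stretch. There the calculation finds that at 100% of that stretch the energy is 47.8 kcal/mol, with C5-C8 at 1.61 Å (bond order 0.82).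

How high is the top of the climb? The calculation gives a 51.4 kcal/mol barrier in electronic energy above the minimum at the reactant end of the path at B3LYP-D3(BJ)/def2-SVP in the gas phase. Right beside it, on the same geometries, stands a 53.0 kcal/mol barrier in electronic energy above the minimum at the reactant end of the path at ωB97M-V/def2-TZVP//B3LYP-D3(BJ)/def2-SVP in the gas phase. On the height of the climb, the blind forecast of 42.0 kcal/mol for the barrier in electronic energy above the minimum at the reactant end of the path at B3LYP-D3(BJ)/def2-SVP in the gas phase came out 9.4 kcal/mol too low.

Where on the path does the top lie? The calculation says that the transition state comes at 74% of the stretch of the path in which the bonds change. On that question of position, the blind forecast that the transition state would be late holds: judged by how far the bond changes have come, the transition state is late.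

And how does the path run as a whole? On that last question, the forecast that the path would run in one stage holds: along the path the bonds change in one stage.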